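`C[C:3](=[CH2:1])/[C:9](N)=[CH:6]/N`

I start with the bonds. One bond has to be made: C6-C1 forms. No bond is broken outright. Three others change their order. C9-C6 drops to a single bond. C9-C3 rises to a double bond. C3-C1 drops to a single bond.

Now the structures. The reactant is `C[C:3](=[CH2:1])/[C:9](N)=[CH:6]/N`. I read it as a chain of four reacting carbons: C1, C3, C9, C6. C1 is a methylene end. C3 carries a methyl group. C9 carries an amino group. C6 carries the other amino group and one hydrogen. The product is `C[C:3]1=[C:9](N)[C@@H:6](N)[CH2:1]1`. There C6 is joined to C1, so a ring closes. I count the ring atoms: C3, C9, C6, C1. Four. The one double bond left in the ring stands between C3 and C9. The reacting atoms at the transition state form that same ring of four.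

What is open? How long is the gap between the two chain ends at the start of the stretch in which the bonds change? What does the energy stand at there? Where on that stretch does the transition state lie? Do the four bonds change in one go or in turns? How high is the barrier?

I need two conventions before any number. On bonding: by bond order is meant the Wiberg bond order in the IAO basis. On energies: unless something else is named, an energy here is an electronic energy at B3LYP-D3(BJ)/def2-SVP in the gas phase, and a barrier is counted from the minimum at the reactant end of the path.

I go to the reactant end of the stretch. The thing to look at is the distance between the methylene carbon and the carbon with the amino group and the hydrogen. The calculation gives that at 2% of the stretch of the path in which the bonds change the electronic energy at B3LYP-D3(BJ)/def2-SVP in the gas phase is 13.3 kcal/mol above the minimum at the reactant end of the path, with C6-C1 at 2.66 Å (bond order 0.12).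

Next I move to the middle of the stretch. I keep my eye on the same pair of atoms and on the energy. There the calculation gives that at 51% of that stretch the energy is 31.6 kcal/mol, with C6-C1 at 2.23 Å (bond order 0.44).

Where does the new bond pass its midpoint? By the calculation, C6-C1 is half changed at 56% of the stretch of the path in which the bonds change.

And where is the top? In the calculation, the transition state lies at 57% of that stretch. I take the verdict on its position as given: judged by how far the bond changes have come, the transition state is central.

Now the question of sequence for the four bonds. The calculation finds that along the path the bonds change in one stage.

The last question is the height. For the path itself the calculation gives a barrier of 32.2 kcal/mol in electronic energy above the minimum at the reactant end of the path at B3LYP-D3(BJ)/def2-SVP in the gas phase. A second energy on the same geometry gives a barrier of 33.9 kcal/mol in electronic energy above the minimum at the reactant end of the path at ωB97M-V/def2-TZVP//B3LYP-D3(BJ)/def2-SVP in the gas phase.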